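In `C[C:6]1=[N+:7]([O-:1])CCC1`, C6 carries a methyl group and belongs to a five-membered ring with N7; N7 bears O1, and these two atoms carry the formal plus and minus charges. In `COC(=O)C[C:3]#[CH:4]`, C4 is the terminal carbon of the triple bond and bears a hydrogen, while C3 bears a methylene group that leads to a methyl ester. The drawn step joins the two molecules: `C[C:6]1=[N+:7]([O-:1])CCC1.COC(=O)C[C:3]#[CH:4]>>COC(=O)C[C:3]1=[CH:4][C@@:6]2(C)CCC[N:7]2[O:1]1`. The step drawn here, read from left to right, is a 1,3-dipolar cycloaddition of a nitrone to an alkyne. Two bonds form, C6-C4 and O1-C3, and the product contains a new five-membered ring of C6, N7, O1, C3 and C4.

The forecaster judged the alkyne essentially unactivated, since a methylene stood between the ester group and the triple bond. It expected the methyl group on C6 to raise the barrier a little, and it expected the ring to offset part of that by keeping the dipole ready. The forecaster reasoned that giving up the triple bond and the nitrone pi system for two new single bonds and a carbon-carbon double bond would release a great deal of energy, and it expected the new ring and the remaining weak nitrogen-oxygen bond to temper that.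

Here the level is ωB97M-V/def2-TZVP//B3LYP-D3(BJ)/def2-SVP in the gas phase, energies are told in electronic energy and a barrier is measured from the separated molecules, save where something else is named. The calculation arrives at a 10.6 kcal/mol barrier in electronic energy above the separated molecules at ωB97M-V/def2-TZVP//B3LYP-D3(BJ)/def2-SVP in the gas phase. The blind forecast of 17.0 kcal/mol for the barrier in electronic energy above the separated molecules at ωB97M-V/def2-TZVP//B3LYP-D3(BJ)/def2-SVP in the gas phase lies 6.4 kcal/mol over the calculated value.

The same saddle point can be quoted in other kinds of energy. The zero-point correction leads to a 12.0 kcal/mol barrier in electronic energy with zero-point energy above the separated molecules at ωB97M-V/def2-TZVP//B3LYP-D3(BJ)/def2-SVP in the gas phase. The next kind in the sequence yields an 11.3 kcal/mol barrier in enthalpy above the separated molecules at ωB97M-V/def2-TZVP//B3LYP-D3(BJ)/def2-SVP in the gas phase. The free energy of activation is the difference in free energy between the saddle point and the chosen starting species, at a stated temperature and standard state. The harmonic treatment comes to a 25.7 kcal/mol barrier in free energy (harmonic, 1 atm) above the separated molecules at ωB97M-V/def2-TZVP//B3LYP-D3(BJ)/def2-SVP in the gas phase. Treating the low modes after Grimme brings a 26.2 kcal/mol barrier in free energy (low modes after Grimme, 1 atm) above the separated molecules at ωB97M-V/def2-TZVP//B3LYP-D3(BJ)/def2-SVP in the gas phase. With the other standard state, the harmonic treatment stands at a 23.8 kcal/mol barrier in free energy (harmonic, 1 M) above the separated molecules at ωB97M-V/def2-TZVP//B3LYP-D3(BJ)/def2-SVP in the gas phase. That standard state, combined with the low modes after Grimme, yields a 24.3 kcal/mol barrier in free energy (low modes after Grimme, 1 M) above the separated molecules at ωB97M-V/def2-TZVP//B3LYP-D3(BJ)/def2-SVP in the gas phase.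

Every barrier so far starts from the separated molecules. The two partners also form a complex at the reactant end of the path, and that minimum is a starting point of its own. Counted from the complex of the two partners the barrier in electronic energy at B3LYP-D3(BJ)/def2-SVP in the gas phase is 15.1 kcal/mol higher than counted from the separated molecules. The depth of the complex is no sharp number here: in a double-zeta basis close partners borrow each other's basis functions, and that lowers both the complex and the transition state by a few kcal/mol against the separated molecules. Now the barriers themselves, counted from the complex. The computed path has a 22.7 kcal/mol barrier in electronic energy above the complex of the two partners at ωB97M-V/def2-TZVP//B3LYP-D3(BJ)/def2-SVP in the gas phase. The same saddle point also stands at a 23.8 kcal/mol barrier in free energy (low modes after Grimme, 1 M) above the complex of the two partners at ωB97M-V/def2-TZVP//B3LYP-D3(BJ)/def2-SVP in the gas phase.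

What remains is where the step leads. The step has a reaction energy that comes to -50.8 kcal/mol in electronic energy between the separate, relaxed molecules of the two sides at ωB97M-V/def2-TZVP//B3LYP-D3(BJ)/def2-SVP in the gas phase. The blind forecast of -38.0 kcal/mol for the reaction energy in electronic energy between the separate, relaxed molecules of the two sides at ωB97M-V/def2-TZVP//B3LYP-D3(BJ)/def2-SVP in the gas phase lies 12.8 kcal/mol over the calculated value. The path has a reaction energy that comes to -38.7 kcal/mol in electronic energy between the minima at the two ends of the path at ωB97M-V/def2-TZVP//B3LYP-D3(BJ)/def2-SVP in the gas phase. The same path shows a reaction energy that comes to -34.4 kcal/mol in electronic energy between the minima at the two ends of the path at B3LYP-D3(BJ)/def2-SVP in the gas phase.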